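A: Start with `C/[CH:9]=[CH:1]\[C:8](=[O:2])[N:6](C)C`. C8 carries the oxygen O2 and the dimethylamino nitrogen N6. C1 sits between C8 and C9, and C9 bears a methyl group. The double bond is drawn so that C8 and the methyl group lie on the same side.

B: And the product?

A: `C[C@H:9]([CH:1]=[C:8]=[O:2])[N:6](C)C`. The nitrogen has moved along the chain. N6-C9 forms and N6-C8 breaks. C1-C9 drops to a single bond, and C8-C1 rises to a double bond, so the carbonyl carbon ends up doubly bonded on both sides.

B: So N6, C8, C1 and C9 make a ring of four atoms at the transition state. What would one expect from that?

A: The forecaster reasoned that the product should be much poorer in stabilization than the starting amide. It thought that the nitrogen could not bond to C9 while still bonded to C8 at low cost, so it expected a very high barrier.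

B: And the position of the saddle point?

A: The forecaster argued that the reaction should run strongly upward in energy, so it expected a late transition state.

B: The sequence?

A: The forecaster thought that N6-C8 would stretch while bonding to C9 was still remote, since the carbonyl carbon should be stabilized as it straightens. It saw no reason for a hidden intermediate and expected a path in one stage.

B: Then let us walk along the path. Conventions, please.

A: On the energies, unless something else is named, an energy here is an electronic energy at B3LYP-D3(BJ)/def2-SVP in the gas phase, and a barrier is counted from the minimum at the reactant end of the path. On the bonds, bond orders are Wiberg bond orders in the IAO basis.

B: Where do the nitrogen and its two carbon partners stand at the start of the stretch?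

A: The calculation gives this much: 1% into the stretch of the path in which the bonds change, the electronic energy at B3LYP-D3(BJ)/def2-SVP in the gas phase stands at 11.5 kcal/mol above the minimum at the reactant end of the path; N6-C9 is 2.89 Å long (bond order 0.01), N6-C8 is 1.41 Å long (1.07).

B: Now the top. How high is it?

A: The calculation gives a barrier of 55.6 kcal/mol in electronic energy above the minimum at the reactant end of the path at B3LYP-D3(BJ)/def2-SVP in the gas phase. Beside it stands a barrier of 56.5 kcal/mol in electronic energy above the minimum at the reactant end of the path at ωB97M-V/def2-TZVP//B3LYP-D3(BJ)/def2-SVP in the gas phase.

B: Against what was forecast?

A: On the height, the blind forecast of 55.0 kcal/mol for the barrier in electronic energy above the minimum at the reactant end of the path at B3LYP-D3(BJ)/def2-SVP in the gas phase came out 0.6 kcal/mol too low, which counts as a hit.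

B: Where on the stretch does that top lie?

A: In the calculation, the transition state comes at 47% of the stretch of the path in which the bonds change. On the position, the blind forecast that the transition state would be late does not hold: judged by how far the bond changes have come, the transition state is central.

B: What do the two bonds to nitrogen look like there?

A: At the top, 47% into the stretch of the path in which the bonds change, the electronic energy at B3LYP-D3(BJ)/def2-SVP in the gas phase stands at 55.6 kcal/mol above the minimum at the reactant end of the path; N6-C9 is 2.02 Å long (bond order 0.48), N6-C8 is 1.55 Å long (0.82).

B: Which of the two changes ahead of the other?

A: For the new bond, N6-C9 reaches half of its change at 48% of the stretch of the path in which the bonds change. For the old one, N6-C8 reaches half of its change at 63% of that stretch. On the sequence, the blind forecast that N6-C8 would change before N6-C9 along the path has the numbers leaning against it: they put N6-C9 ahead, though not by enough on every measure for a firm call.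

B: Is there any resting place between top and end?

A: On the shape of the path, the forecast that the path would run in one stage holds: the path runs in one stage.

B: Then look at the nitrogen at the product end of the stretch.

A: There the calculation gives the following state of the molecule: 100% into the stretch of the path in which the bonds change, the electronic energy at B3LYP-D3(BJ)/def2-SVP in the gas phase stands at 27.5 kcal/mol above the minimum at the reactant end of the path; N6-C9 is 1.49 Å long (bond order 0.96), N6-C8 is 2.34 Å long (0.10).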